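Bonds to make and break in `N#CC[N:8]=[N+:3]=[N-:9].CS[C:5]#[C:2]C>>CS[c:5]1[n:8](CC#N)[n:3][n:9][c:2]1C`: N8-C5 and N9-C2 are the two new ones, and the list of bonds that break outright is empty. As drawn, from left to right, this step is a 1,3-dipolar cycloaddition of an azide to an alkyne.

Start with the azide. It is a linear chain of three nitrogens, N8, N3 and N9, drawn with a double bond between each neighbouring pair. N3 carries the formal plus charge and N9, the terminal atom, carries the formal minus charge. N8 is the substituted end: it bears a methylene carbon, and that methylene carries a cyano group. The cyano group stays as drawn on both sides of the arrow, so this molecule reacts through its three-nitrogen chain alone.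

The other molecule is an internal alkyne with two different ends. C5 and C2 are joined by the triple bond, and neither carbon bears hydrogen. C5 bears a methylthio group, attached through sulfur, and C2 bears a methyl group.

The drawing fixes the pairing: the substituted nitrogen N8 goes to the sulfur-bearing C5, and the terminal N9 goes to the methyl-bearing C2.

New in the product is a five-membered triazole ring, made of the three nitrogens and the two former alkyne carbons. C5-C2, a triple bond as drawn in the alkyne, is now a ring bond. N3 and N9 remain neighbours in the ring, and the formal charges of the azide are gone. N8 keeps its cyanomethyl group, with C5 as its new ring partner.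

The geometries come from B3LYP-D3(BJ)/def2-SVP; the barriers, electronic energies in the gas phase, count from the separated molecules. Between B3LYP-D3(BJ)/def2-SVP and ωB97M-V/def2-TZVP this step's barrier moves by +5.8 kcal/mol: from 13.1 kcal/mol to 18.9 kcal/mol. Among the 125 steps of its class computed alike the median move is +5.8 kcal/mol; between +5.1 kcal/mol and +6.7 kcal/mol lie eight of ten: this step lies inside that span. In eight of ten or more of these steps the class's median, added to the barrier at B3LYP-D3(BJ)/def2-SVP, gave the barrier at ωB97M-V/def2-TZVP to within 0.9 kcal/mol: on a next step of the class computed alike allow for that much. Held against this step: the sum, 18.9 kcal/mol, lies 0.0 kcal/mol from the barrier at ωB97M-V/def2-TZVP, 18.9 kcal/mol: inside the allowance.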